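`C/[N:7]=[C:8](\C(F)(F)F)[CH-:4][N+:3]#[C:1]C#N`

C1-N7 has to be made, and no bond has to break as drawn: `C/[N:7]=[C:8](\C(F)(F)F)[CH-:4][N+:3]#[C:1]C#N>>C[n:7]1[c:8](C(F)(F)F)[cH:4][n:3][c:1]1C#N`. As drawn, from left to right, this step is a ring closure of a C-imidoyl nitrile ylide to an imidazole. Let us go along the chain. C1 carries the cyano group and is triple-bonded to N3, which bears the formal positive charge. C4 carries a hydrogen and the formal negative charge. C8 carries the trifluoromethyl group and is double-bonded to N7, which carries the methyl group. The product, `Cn1c(C(F)(F)F)cnc1C#N`, holds a five-membered ring.

Making one new bond is not the whole of the drawing. In the same step, C4-C8 gains double-bond character, C8-N7 drops to a single bond and C1-N3 drops to a double bond. That leaves us with some open questions. How close have C1 and N7 come at the saddle point? How far has each of these bonds moved by then? Does charge pass between N7 and C1 on the way up? And how high is the climb?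

Take the distance. The optimised saddle point has C1-N7 at 2.72 Å at the transition state, and the finished ring bond stands with C1-N7 at 1.38 Å at the product end of the path.

Now we need a scale for the bonds: by bond order is meant the Wiberg bond order in the IAO basis, by charge the IAO charge, at B3LYP-D3(BJ)/def2-SVP. For the new bond, the calculation gives a C1-N7 bond order of 0.14 at the transition state. Put as progress, C1-N7 stands at 6% of its change in bond order. What of the other three bonds at that point? Here we have a C4-C8 bond order of 1.09, a C1-N3 bond order of 1.98 and a C8-N7 bond order of 1.78. The transition state is early.

On the charges, N7 goes with -0.25 e on N7 at the reactant end of the path and -0.25 e on N7 at the transition state. Its partner C1 has 0.02 e on C1 at the reactant end of the path and 0.06 e on C1 at the transition state.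

That brings us to the energies, and here the level is ωB97M-V/def2-TZVP//B3LYP-D3(BJ)/def2-SVP in the gas phase, energies are told in free energy (low modes after Grimme, 1 atm) and a barrier is measured from the minimum at the reactant end of the path, save where something else is named. How high is the climb, and does the answer depend on the functional and basis set? One set of structures, the saddle point and the minima on both sides as optimised at B3LYP-D3(BJ)/def2-SVP, gives a barrier in free energy (low modes after Grimme, 1 atm) above the minimum at the reactant end of the path in the gas phase of 1.7 kcal/mol at B3LYP-D3(BJ)/def2-SVP, 2.0 kcal/mol at B3LYP-D3(BJ)/def2-TZVP, 2.5 kcal/mol at M06-2X/6-31G(d), 2.0 kcal/mol at PBE0-D3(BJ)/def2-TZVP and 1.6 kcal/mol at ωB97M-V/def2-TZVP. Does a polar continuum around the molecule change the height? The barrier, counted from the reactant at its lowest located minimum, moves by 0.9 kcal/mol on the way from the gas phase into the SMD (solvation model based on density) continuum model of acetonitrile, at B3LYP-D3(BJ)/def2-SVP, in electronic energy: the two values count as about the same. And a nonpolar one? The barrier, counted from the reactant at its lowest located minimum, moves by 0.5 kcal/mol on the way from the gas phase into the SMD (solvation model based on density) continuum model of toluene, at B3LYP-D3(BJ)/def2-SVP, in electronic energy: the two values count as about the same.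

Where does the step end, once the ring stands? The calculation places it at a reaction energy of -69.4 kcal/mol between the minima at the two ends of the path, in free energy (low modes after Grimme, 1 atm) at ωB97M-V/def2-TZVP//B3LYP-D3(BJ)/def2-SVP in the gas phase.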